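The groups next to the cobalt are where your question begins, the one on what this hydride does and at what cost, and they belong to a hydride alkene complex of cobalt: `[CoH:4]<-1(<-[CH:5](=[CH2:1]1)C[C@H]([C@@H]1[C@]2(O)C(C(C[C@@H]2CC1)=O)=C)O)(<-[P:2](c1ccccc1)(c1ccccc1)c1ccccc1)(<-[C-:6]#[O+])<-[C-]#[O+]>>[Co:4]([CH2:1][CH2:5]C[C@H]([C@@H]1[C@]2(O)C(=C)C(C[C@@H]2CC1)=O)O)(<-[C-]#[O+])(<-[P:2](c1ccccc1)(c1ccccc1)c1ccccc1)<-[C-:6]#[O+]`

In the starting complex Co4 bears triphenylphosphine and two carbon monoxide ligands, alongside the hydride H4 and the side-on terminal alkene of C1 and C5. The chain on C5 carries a hydroxyl group and ends in two fused five-membered rings that hold a ketone, an exocyclic alkene and a second hydroxyl group. No other reactive group of the molecule was tested. As drawn, the step is an insertion of an alkene into a cobalt-hydrogen bond that gives the linear alkyl. C5-H4 forms while Co4-H4 and Co4-C5 turn into an agostic contact. This is one step of the cycle, from a complex taken as already formed. At the start P2 stands beside H4 on Co4, and at the end it still stands beside H4. At the start the alkene lies across the line from Co4 to H4, so its turn is part of the climb. OrbMol v2 (a neural network potential) supplied both geometries and energies; OrbMol v2 imitates ωB97M-V/def2-TZVPD, and a small network trained at that level on like steps corrected energies and geometries alike. One arrangement of the ligands was computed, and the complex was taken as a singlet throughout.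

The forecaster was given the structures, the type of step, the method and a remark on the start, but no number. The forecaster reasoned that the strongly donating phosphine enriched the metal and readied the hydride to migrate, yet also held the alkene more firmly through back-donation. It judged that the phenyl rings of that phosphine crowded the alkene as it swung round, and that this cost survived to the saddle point. It reasoned that sending the hydrogen to the substituted carbon, with its bulky bicyclic chain, added a little strain, while the metal ended on the unhindered carbon and the remote hydroxyl groups hardly mattered. It recalled that hydride migrations on first-row metals ran easily, as the spherical orbital of hydrogen bonds in several directions at once, and it settled on a moderate barrier. It pictured a tight saddle with strong agostic character and expected a mildly downhill step to a product with a hydrogen contact. It also expected the metal-hydrogen bond to stretch only slightly and the forming carbon-hydrogen distance to stay long at the saddle point.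

Now for the calculation. Energies are gas-phase electronic energy, counted from the first minimum. The step passes over a 6.9 kcal/mol barrier. The path was traced from one starting conformer. The end minus the start is -0.9 kcal/mol, too little to call one the lower. Zero-point energy is missing from the electronic energies, and a hydrogen moves in this step. On the barrier the forecaster named 13.0 kcal/mol, which is 6.1 kcal/mol too high.

Turn next to the hydrogen on its way across. C5-H4 goes from 1.65 Å at the top to 1.18 Å at the finish. On C5-H4 in the transition structure the forecaster offered 1.62 Å, which is 0.03 Å too short. The bond it leaves comes after that. At the top Co4-H4 comes to 1.50 Å; it is 1.46 Å at the outset and 1.72 Å at the finish. The forecast of 1.54 Å for Co4-H4 in the transition state came out 0.04 Å too long. The hold of the metal on the substituted carbon follows. At the top Co4-C5 reads 2.14 Å; it is 2.08 Å at the outset and 2.21 Å at the finish. The terminal carbon becomes the alkyl end. Co4-C1 is 2.07 Å at the top and 1.96 Å at the finish. Now read the alkene itself. C5-C1 is 1.40 Å at the outset, 1.40 Å at the top and 1.49 Å at the finish. The ligands that only watch complete the picture. Co4-P2 is 2.18 Å at the outset, 2.22 Å at the top and 2.25 Å at the finish, and Co4-C6 is 1.80 Å at the outset, 1.76 Å at the top and 1.74 Å at the finish. One last detail completes the answer. At the end H4 and C5 are held by Co4 in an agostic contact that is not drawn.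

The calculation did not choose which carbon ends on cobalt; the drawing set it.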